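`n1nc2ccccc2n1CC(=O)N(c1ccc(NC(=O)C2CCC2)cc1)C[c:8]1ccs[cH:1]1.[CH3:5]`

C1, the reacting ring carbon, bears one hydrogen and stands between the ring sulfur and C8. C8 carries a methylene group bound to an amide nitrogen. The reaction as drawn is `n1nc2ccccc2n1CC(=O)N(c1ccc(NC(=O)C2CCC2)cc1)C[c:8]1ccs[cH:1]1.[CH3:5]>>C1CCC1C(Nc1ccc(N(C(Cn2nnc3c2cccc3)=O)C[C:8]2[C@H:1](SC=C2)[CH3:5])cc1)=O`.

The drawing shows an attack of a small carbon radical on a ring carbon of a five-membered aromatic ring.

Which bonds change? C1-C5 forms between the ring carbon and the methyl carbon, and C8-C1 turns into a single bond. The product is drawn with its radical centre on C8, and its ring keeps one carbon-carbon double bond.

How high should the barrier be? The forecaster reasoned that a small and nearly neutral radical would feel only slight polar effects. It expected a moderately exothermic step with a low electronic barrier. The forecaster judged the rest of the molecule to be a spectator. The forecaster argued that joining two separate species would dominate the free energy barrier. It reasoned that soft modes at the saddle point should offset some of this cost.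

How long should the forming bond be? The forecaster concluded that an exothermic addition would have an early transition state. The forecaster pictured the methyl carbon far from C1 at that point.

What does the saddle point look like? The computed structure shows a C1-C5 length of 2.26 Å at the transition state, with a C8-C1 length of 1.39 Å at the transition state. The guess of 2.30 Å for C1-C5 proved 0.04 Å too long.

How do the two sides of the step compare? The ring of the reactant has C8-C1 of length 1.36 Å in the path's first minimum. The product has C8-C1 at 1.50 Å at the product end of the path, beside C1-C5 of length 1.53 Å at the product end.

Now the energies: gas-phase free energy (low modes treated after Grimme, at 298 K and 1 atm) is meant, counted from the separated molecules. A neural network potential named OrbMol v2 produced both geometries and energies.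

How high is the climb? The calculation yields a barrier of 16.8 kcal/mol. The blind forecast of 16.0 kcal/mol for the barrier proved 0.8 kcal/mol too low. The path was followed from one initial conformer.

And the step as a whole? It carries a reaction energy of -15.0 kcal/mol, between the isolated, relaxed molecules of the two sides. The potential aims to copy ωB97M-V/def2-TZVPD. To match DFT on steps of this kind, the energy of the separated reactants was raised by four tenths of a kcal/mol.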